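`CC[C:2]#[N+:1][O-:8].CS[CH:5]=[CH2:3]>>CC[C:2]1=[N:1][O:8][C@@H:5](SC)[CH2:3]1`

`Clc1cccc([C:2]#[N+:1][O-:8])c1.CS[CH:5]=[CH2:3]>>CS[C@H:5]1[O:8][N:1]=[C:2](c2cccc(Cl)c2)[CH2:3]1`

Taken from left to right as drawn, each of the two reactions is a 1,3-dipolar cycloaddition of a nitrile oxide to an alkene.

In both the ethyl member and the 3-chlorophenyl member the alkene is the same molecule, `[CH2:3]=[CH:5]SC`, with C3 as its methylene end and C5 bearing the methylthio group. On the left-hand side of each reaction stand two separate molecules: this alkene and a nitrile oxide, whose chain of C2, N1 and O8 carries a formal positive charge on N1 and a formal negative charge on O8. On the right-hand side stands one molecule, `CC[C:2]1=[N:1][O:8][C@@H:5](SC)[CH2:3]1` for the ethyl member and `CS[C@@H:5]1[CH2:3][C:2](c2cccc(Cl)c2)=[N:1][O:8]1` for the 3-chlorophenyl member. Its ring of five atoms runs through C2, N1, O8, C5 and C3. The right-hand side has two bonds that the left-hand side lacks: C2-C3 forms and O8-C5 forms. The two formal charges are gone. C3-C5 drops to a single bond. C2-N1, triple on the left-hand side, is double on the right-hand side. The one group that is changed is an ethyl group in the ethyl member and a 3-chlorophenyl group in the 3-chlorophenyl member. On each side it stands directly on C2, an atom whose bonds change.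

For both members the reaction energy is taken between the separate, relaxed molecules of the two sides, right-hand side less left-hand side; the structures of reactants and products were optimised once, in the gas phase, and both media use them; neither the kind of energy nor the level changes: each number is an electronic reaction energy at B3LYP-D3(BJ)/def2-SVP; two reaction energies within 1.0 kcal/mol of each other are too close to call; otherwise the more negative one is named as the lower.

The ethyl member's reaction energy in the gas phase amounts to -44.6 kcal/mol, the 3-chlorophenyl member's to -45.6 kcal/mol; with a difference of 1.0 kcal/mol no lower member is named.

In a conductor-like polarizable continuum model of toluene the ethyl member shows a reaction energy of -44.2 kcal/mol, the 3-chlorophenyl member one of -45.6 kcal/mol, so that the 3-chlorophenyl member lies 1.4 kcal/mol lower.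

Subtracting the ethyl member's reaction energy from the 3-chlorophenyl member's gives the energy of a formal exchange: the 3-chlorophenyl member's reaction forwards, the ethyl member's backwards.

Putting the conductor-like model of toluene in place of the gas phase shifts the ethyl member's reaction energy by +0.4 kcal/mol and the 3-chlorophenyl member's by 0.0 kcal/mol; with its sign, the difference is -1.0 kcal/mol before and -1.4 kcal/mol after the change, 0.4 kcal/mol apart.

The count for this class covers 865 pairs built from 961 reactions: 0.3 kcal/mol is the median size of a difference's change, 0.4 kcal/mol that of a reaction energy's shift; in eight pairs out of ten the change is 0.7 kcal/mol or less; of 624 pairs with a lower member in the gas phase, that member is still the lower in the conductor-like model of toluene in 589, the other one in none, and the call is too close in 35; this pair is one of the pairs counted for the class.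

For a pair of the class that was not counted, the difference in the conductor-like model of toluene can be put equal to the one in the gas phase, a rule that is off by 0.7 kcal/mol or less eight times out of ten; the ranking is kept in 589 of 624 ranked pairs; a difference changes by 0.3 kcal/mol in the median, a reaction energy on its own shifts by 0.4 kcal/mol: more, though not twice as much; what is measured is the change of medium, not the error of the continuum model.

This pair: a change of 0.4 kcal/mol in the difference, within the 0.7 kcal/mol that covers eight pairs in ten; the call is too close in the gas phase; in the conductor-like model of toluene the lower reaction energy belongs to the 3-chlorophenyl member.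

How often such an estimate holds was counted on some computed cases of the class; for further cases it may hold less often.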